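`C=C=[C:9]=[C:8]=[C:4](C)[NH2:5]`

The bonds to be made and broken here lie among N5, C9 and C8: `C=C=[C:9]=[C:8]=[C:4](C)[NH2:5]>>C=C=[C:9]1[C-:8]=[C:4](C)[NH2+:5]1`. The steps classed with this one are steps that start from one molecule, taken from a public data set and computed anew; they share one pattern of bonds with it: a carbon-nitrogen bond forms and a carbon-carbon double bond becomes a single bond. The class takes in which changing bonds share an atom and leaves out all else in a structure; in size the members go up to 10 non-hydrogen atoms.

The reactant is a neutral open chain of five carbons joined by four double bonds in a row. One end of the chain is a methylene end. At the other end stands C4, which carries a methyl group and an amino group, and the amino nitrogen is N5 with its two hydrogens. Next along the chain from C4 come C8 and then C9, and neither of these two bears a hydrogen or a group. As drawn, N5 and C9 stand three bonds apart. In this step N5-C9 forms, C8-C9 drops to a single bond, and no bond breaks outright. The product has a four-membered ring made of N5, C9, C8 and C4. In that ring N5 bears two hydrogens and a formal positive charge, and C8 bears a formal negative charge. Outside the ring, C9 is double-bonded to a carbon that ends in the methylene group.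

Gas phase, electronic energies, barriers from the minimum at the reactant end of the path; the geometries come from B3LYP-D3(BJ)/def2-SVP. -0.8 kcal/mol: by so much this step's barrier moves from B3LYP/def2-SVP, 69.2 kcal/mol, to B3LYP-D3(BJ)/def2-SVP, 68.4 kcal/mol. Over 96 steps of the class, computed alike, that change has a median of -0.4 kcal/mol; its middle eight tenths run from -1.3 kcal/mol to +0.4 kcal/mol: this step lies inside that span. The class's median move is small, -0.4 kcal/mol, so it is the allowance that counts; for a next step of this class computed alike, add the class's median to its barrier at B3LYP/def2-SVP and allow 0.9 kcal/mol either way for the barrier at B3LYP-D3(BJ)/def2-SVP: the sum lay that near in eight of ten or more of the steps counted. With nothing added this step's barriers at B3LYP/def2-SVP and at B3LYP-D3(BJ)/def2-SVP lie 0.8 kcal/mol apart; once the median is added the distance is 0.4 kcal/mol (the sum: 68.8 kcal/mol): within the allowance. This step belongs to the 96 steps counted.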